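`[CH2:6]=[CH2:5].C1CCC([C:10](=[O:8])[O:1][OH:4])C1>>[CH2:6]1[CH2:5][O:4]1.C1CCC([C:10]([OH:8])=[O:1])C1`

`C[CH:5]=[CH2:6].C1CCC([C:10](=[O:8])[O:1][OH:4])C1>>C[C@@H:5]1[CH2:6][O:4]1.C1CCC([C:10]([OH:8])=[O:1])C1`

The two reactions shown share their class: either one, taken from left to right as drawn, is an epoxidation of an alkene by a peracid (the Prilezhaev reaction).

Both the hydrogen member and the methyl member have the peracid `C1CCC([C:10](=[O:8])[O:1][OH:4])C1` on the left-hand side and the carboxylic acid `C1CCC([C:10]([OH:8])=[O:1])C1` on the right-hand side. Beside the peracid, the hydrogen member has ethene, `[CH2:6]=[CH2:5]`, and the methyl member has propene, `C[CH:5]=[CH2:6]`. Beside the acid, the right-hand side of the hydrogen member holds the epoxide `[CH2:6]1[CH2:5][O:4]1`, and that of the methyl member holds the epoxide `C[C@@H:5]1[CH2:6][O:4]1`. Each epoxide has a three-membered ring. In both members the right-hand side has three bonds that the left-hand side has not: C6-O4 and C5-O4, which tie O4 to both alkene carbons, and H4-O8, which puts the hydrogen on the carbonyl oxygen of the peracid. Gone are O4-O1, the peroxide bond, and O4-H4. C6-C5 drops to a single bond, C10-O8 drops to a single bond, and O1-C10 rises to a double bond. The one group changed from one member to the other is a methyl group, which takes the place of a hydrogen atom on C5. On the left-hand side it stands on C5 as an alkene carbon, and on the right-hand side on C5 as a carbon of the epoxide ring. On each side it sits on an atom whose bonds change.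

Right-hand side less left-hand side, taken between the separate, relaxed molecules of the two sides: that is either member's reaction energy; the level B3LYP-D3(BJ)/def2-SVP and electronic energy are common to the four reaction energies; the four numbers rest on the structures optimised in the gas phase; lower means further towards the negative; at 1.0 kcal/mol or less apart, two reaction energies are too close to call.

The reaction energies in the gas phase are -45.8 kcal/mol (the hydrogen member) and -47.6 kcal/mol (the methyl member); the methyl member's reaction energy is the lower of the two, by 1.8 kcal/mol.

In a conductor-like polarizable continuum model of toluene the hydrogen member shows a reaction energy of -47.3 kcal/mol, the methyl member one of -49.1 kcal/mol; the methyl member's reaction energy is the lower of the two, by 1.8 kcal/mol.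

On paper, the methyl member's reaction forwards and the hydrogen member's backwards add up to an exchange, whose energy is the methyl member's reaction energy less the hydrogen member's.

The shifts from the gas phase to the conductor-like model of toluene are -1.5 kcal/mol (the hydrogen member) and -1.5 kcal/mol (the methyl member): the difference stays at -1.8 kcal/mol, the same to the tenth.

For this class the count runs over 570 pairs, which draw on 412 reactions: by size, reaction energies shift by 1.5 kcal/mol in the median and differences change by 0.2 kcal/mol; eight in ten differences change by no more than 0.5 kcal/mol; for the 314 pairs that can be ranked in the gas phase, the ranking in the conductor-like model of toluene is the same in 302, reversed in none and too close to call in 12; this pair is part of that count.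

On a further pair from this class, estimate the difference in the conductor-like model of toluene by the one in the gas phase; eight times out of ten the two lie within 0.5 kcal/mol; the ranking is kept in 302 of 314 ranked pairs; for a single reaction energy the median shift is 1.5 kcal/mol, two times the difference's 0.2 kcal/mol or more; whether the continuum model is right in itself, these counts do not say.

In this pair the difference is the same to the tenth at both settings, within the rule's 0.5 kcal/mol; the methyl member stays the lower member, in the gas phase and in the conductor-like model of toluene.

How often such an estimate holds was counted on some computed cases of the class; for further cases it may hold less often.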